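`C/[CH:2]=[S+:5]/[O-:6].O=C(c1ccco1)[CH:7]=[CH2:9]>>C[C@H:2]1[S:5][O:6][C@H:7](C(=O)c2ccco2)[CH2:9]1`

`C/[CH:2]=[S+:5]/[O-:6].CC(C)C(=O)[CH:7]=[CH2:9]>>CC(C)C(=O)[C@H:7]1[O:6][S:5][C@H:2](C)[CH2:9]1`

Taken from left to right as drawn, the one reaction is a 1,3-dipolar cycloaddition of a sulfine (a thiocarbonyl oxide) to an alkene and so is the other.

The 2-furyl member and the isopropyl member differ in one group, the substituent on the carbonyl carbon of the ketone: a 2-furyl ring in the one, an isopropyl group in the other. On the left-hand side of each reaction stand two separate molecules. One is the sulfine, in which C2 carries a methyl group and a double bond to S5, while S5, with a formal positive charge, carries O6, with a formal negative charge. The other is the ketone, whose carbonyl carbon is attached to C7 of the terminal double bond C9-C7. On the right-hand side of each stands one molecule without formal charges, holding a saturated ring of five atoms: C2, S5, O6, C7 and C9. The right-hand side has two bonds that the left-hand side lacks, C2-C9 and O6-C7. C2-S5 drops to a single bond, and C9-C7 drops to a single bond. On both sides the changed group stands on the carbonyl carbon, and that carbon is bonded to C7, which places the group one atom removed from C7. On the left-hand side C7 is an alkene carbon, on the right-hand side a ring carbon bonded to O6.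

Neither kind of energy has structures of its own: structures and harmonic frequencies are those of B3LYP-D3(BJ)/def2-SVP; what is compared throughout is the reaction energy at B3LYP-D3(BJ)/def2-SVP in the gas phase; which member has the lower, that is the more negative, reaction energy is said only for differences above 1.0 kcal/mol; a reaction energy is, for both members, the difference between the separate, relaxed molecules of the two sides, left-hand side subtracted from right-hand side; each free energy is that of ideal gases at 1 atm and 298.15 K; both reactions join two molecules into one; the entropy lost with the free motion of two molecules enters only the free energy, with a plus sign. The 2-furyl member has a reaction energy of -43.3 kcal/mol in electronic energy, the isopropyl member one of -45.5 kcal/mol; the difference comes to 2.2 kcal/mol, and the lower value belongs to the isopropyl member. The reaction energies in free energy are -25.4 kcal/mol (the 2-furyl member) and -27.4 kcal/mol (the isopropyl member), so that the isopropyl member lies 2.0 kcal/mol lower. The difference, the isopropyl member's reaction energy less the 2-furyl member's, is what a formal exchange would cost or give: the isopropyl member's reaction forwards together with the 2-furyl member's backwards. Between electronic energy and free energy the shifts in reaction energy are +17.9 kcal/mol for the 2-furyl member, +18.1 kcal/mol for the isopropyl member; with its sign, the difference is -2.2 kcal/mol before and -2.0 kcal/mol after the change, 0.2 kcal/mol apart. The count for this class covers 480 pairs built from 376 reactions: the median sizes are 18.6 kcal/mol for the shift of a reaction energy and 0.5 kcal/mol for the change of a difference; in eight pairs out of ten the change stays at 1.0 kcal/mol or less; for the 374 pairs that can be ranked in electronic energy, the ranking in free energy is the same in 337, reversed in none and too close to call in 37; this pair is part of that count. If a further pair from the class is to be judged, no correction is applied: the difference in electronic energy is taken over in free energy, and eight times out of ten that misses by 1.0 kcal/mol or less; in 337 of the 374 ranked pairs the lower member stays the same; the 0.5 kcal/mol of a difference compares with 18.6 kcal/mol for a reaction energy on its own: at least double; the accuracy of the harmonic treatment is not what these counts test. This pair: a change of 0.2 kcal/mol in the difference, within the 1.0 kcal/mol that covers eight pairs in ten; the ranking is the same both times: the isopropyl member lies lower in electronic energy and in free energy.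

How often such an estimate holds was counted on some computed cases of the class; for further cases it may hold less often.

The def2-SVP basis is too small for the bonds of oxidised sulfur. B3LYP-D3(BJ)/def2-SVP puts the electronic reaction energies too low: on the same geometries ωB97M-V/def2-TZVP gives -34.5 kcal/mol for the 2-furyl member and -36.6 kcal/mol for the isopropyl member.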